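The question is how the step `CCC(=O)[C:7]1=[C:2](C)[C@@H:6]2CC[C@H:4]1[C:3]2=[O:1]>>CCC(=O)[C:7]1=[CH:4]CC[CH:6]=[C:2]1C.[C-:3]#[O+:1]` runs along its path, how high its barrier stands and where its transition state lies.

Two bonds have to break, C6-C3 and C4-C3. No bond forms between atoms that were apart in the reactant. What is made are double bonds between atoms already joined: C6-C2 rises to a double bond and C7-C4 rises to a double bond, while C2-C7 drops to a single bond. C3-O1 is a double bond in the ketone and a triple bond in carbon monoxide.

As drawn, from left to right, this step is a cheletropic loss of carbon monoxide from a cyclic ketone to a diene.

The reactant is bicyclic: a six-membered ring of carbon atoms carries a one-atom carbonyl bridge. C3 is the bridging carbon, bonded to C4, C6 and O1 and to nothing else. C4 and C6 are the two bridgeheads, each with one hydrogen, and two methylene groups link them on one side. On the other side they are linked through C2 and C7. C2 bears the methyl group and C7 the propanoyl group, whose own carbonyl stands as drawn on both sides of the arrow. The diene `CCC(=O)[C:7]1=[CH:4]CC[CH:6]=[C:2]1C` keeps the six-membered ring. Its double bonds are C6-C2 and C7-C4, with C2-C7 between them. The other product, `[C-:3]#[O+:1]`, holds C3 and O1.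

For the path, the level is B3LYP-D3(BJ)/def2-SVP in the gas phase and the energies are given in electronic energy, unless something else is named; a barrier is counted from the minimum at the reactant end of the path. In addition, by bond order is meant the Wiberg bond order in the IAO basis, by charge the IAO charge.

The bonds to watch are C6-C3 and C4-C3, the two links of C3 to the ring. Where on the path does the transition state lie? The transition state comes at 51% of the stretch of the path in which the bonds change. At that place the atoms to read are C3, C4 and C6: at 51% of the stretch of the path in which the bonds change the electronic energy at B3LYP-D3(BJ)/def2-SVP in the gas phase is 36.0 kcal/mol above the minimum at the reactant end of the path, with C6-C3 at 2.20 Å (bond order 0.33), C4-C3 at 2.04 Å (0.42).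

How high does the step climb? The calculation puts it at a 36.0 kcal/mol barrier in electronic energy above the minimum at the reactant end of the path at B3LYP-D3(BJ)/def2-SVP in the gas phase. Beside that stands a 38.9 kcal/mol barrier in electronic energy above the minimum at the reactant end of the path at ωB97M-V/def2-TZVP//B3LYP-D3(BJ)/def2-SVP in the gas phase.

How far have the bond changes come at the transition state? Judged by how far the bond changes have come, the transition state is central.

Do C6-C3 and C4-C3 change together or one after the other? C6-C3 reaches half of its change at 40% of the stretch of the path in which the bonds change, and C4-C3 reaches half of its change at 49% of that stretch.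

How many stages does the path have? The path has a single stage.

The atoms to read are again C3, C4 and C6: at 99% of the stretch of the path in which the bonds change the electronic energy at B3LYP-D3(BJ)/def2-SVP in the gas phase is 21.7 kcal/mol above the minimum at the reactant end of the path, with C6-C3 at 2.70 Å (bond order 0.05), C4-C3 at 2.60 Å (0.06). The point at 99% of that stretch is not the path's end: its energy stands 10.3 kcal/mol above the minimum at the product end of the path. The calculation finds a reaction energy in electronic energy between the minima at the two ends of the path at B3LYP-D3(BJ)/def2-SVP in the gas phase that comes to 11.4 kcal/mol.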